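As drawn, the diene `C[C:5]1=[CH:3]C[CH:9]=[CH:8]1` is a five-membered ring that carries a methyl group on C5, next to the terminus C3; the other terminus, C9, has only hydrogen. In `O=C/[CH:7]=[CH:6]/Cl` the aldehyde group sits on C7 and the chlorine on C6. C3-C6 forms and C9-C7 forms, and the product `CC1=C[C@H]2C[C@@H]1[C@@H](Cl)[C@@H]2C=O` is a bicycle with a one-carbon bridge. The reacting atoms make a ring of six at the transition state, which is exo, with the enal s-cis.

The forecaster reasoned that the methyl group enriches the diene and that the ring fixes it in its reactive shape. It reasoned that the aldehyde group would pull the barrier down from that of a bare alkene, and that the chlorine would push it up slightly. For the reaction energy the forecaster thought that two pi bonds would be traded for two sigma bonds, with part of the gain expected to be spent on the new bicyclic frame.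

A convention comes before any number: what follows is electronic energy at ωB97M-V/def2-TZVP on geometries from B3LYP-D3(BJ)/def2-SVP in the gas phase wherever nothing else is named, with each barrier counted from the separated molecules. The cycloaddition has a barrier in electronic energy above the separated molecules at ωB97M-V/def2-TZVP//B3LYP-D3(BJ)/def2-SVP in the gas phase that comes to 13.6 kcal/mol. On the height of this saddle point, the blind forecast of 16.5 kcal/mol for the barrier in electronic energy above the separated molecules at ωB97M-V/def2-TZVP//B3LYP-D3(BJ)/def2-SVP in the gas phase lies 2.9 kcal/mol over the calculated value. The blind forecast of -32.0 kcal/mol for the reaction energy in electronic energy between the separate, relaxed molecules of the two sides at ωB97M-V/def2-TZVP//B3LYP-D3(BJ)/def2-SVP in the gas phase lies 0.1 kcal/mol under the calculated value and counts as a hit.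

That barrier is one of several for the same saddle point. With the vibrational ground state included, going from electronic energy to electronic energy with zero-point energy at B3LYP-D3(BJ)/def2-SVP in the gas phase raises the barrier, counted from the separated molecules, by 1.9 kcal/mol. The enthalpy of activation is the difference in heat content between the saddle point and the reactants, thermal energy included. For this quantity, going from electronic energy to enthalpy at B3LYP-D3(BJ)/def2-SVP in the gas phase raises the barrier, counted from the separated molecules, by 1.2 kcal/mol. Next in the series, going from electronic energy to free energy (harmonic, 1 atm) at B3LYP-D3(BJ)/def2-SVP in the gas phase raises the barrier, counted from the separated molecules, by 15.1 kcal/mol. With both the treatment of low modes and the standard state changed, the calculation arrives at a barrier in free energy (low modes after Grimme, 1 M) above the separated molecules at ωB97M-V/def2-TZVP//B3LYP-D3(BJ)/def2-SVP in the gas phase that comes to 27.3 kcal/mol.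

The level can be varied as well: on the geometries optimised at B3LYP-D3(BJ)/def2-SVP, the saddle point's and those of the minima on both sides, the barrier in electronic energy above the separated molecules in the gas phase comes to 6.4 kcal/mol at B3LYP-D3(BJ)/def2-SVP, 17.1 kcal/mol at B3LYP/6-31G(d), 6.2 kcal/mol at B3LYP-D3(BJ)/6-31G(d), 8.6 kcal/mol at PBE0-D3(BJ)/def2-TZVP and 13.6 kcal/mol at ωB97M-V/def2-TZVP. Against the geometry's own level, in electronic energy in the gas phase, the change from B3LYP-D3(BJ)/def2-SVP to B3LYP/6-31G(d)//B3LYP-D3(BJ)/def2-SVP raises the barrier, counted from the separated molecules, by 10.7 kcal/mol. Turning to the medium, going from the gas phase to the SMD (solvation model based on density) continuum model of toluene at B3LYP-D3(BJ)/def2-SVP, in electronic energy, raises the barrier, counted from the separated molecules, by 1.3 kcal/mol, and going from the gas phase to the SMD (solvation model based on density) continuum model of acetonitrile at B3LYP-D3(BJ)/def2-SVP, in electronic energy, raises the barrier, counted from the separated molecules, by 1.4 kcal/mol.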